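`C[C:9](O)=[O:5].[H]/[N:2]=[CH:1]/C`

Two new bonds have to be made here: C9-N2 forms and O5-C1 forms. Nothing is cut outright. In the drawn structures C9-O5 drops to a single bond, and C1-N2 drops to a single bond as well. The partners are acetic acid, `C[C:9](O)=[O:5]`, and the imine of acetaldehyde, `[H]/[N:2]=[CH:1]/C`. The carbonyl group of the acid lies across the carbon-nitrogen double bond of the imine, carbon to nitrogen and oxygen to carbon, and the product `C[C@:9]1(O)[O:5][C@@H:1](C)[NH:2]1` is a small ring holding one oxygen and one nitrogen, with a hydroxyl and a methyl group on C9.

At the saddle point the reacting atoms C9, O5, C1 and N2 form a ring of four atoms. The saddle point and the minima on both sides of it were optimised at B3LYP-D3(BJ)/def2-SVP in the gas phase; the other two levels are single points on those structures.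

A chemist who finds a barrier quoted for such a step has two things to ask. How high is the climb from the free acid and imine? And how much does the answer depend on the level that was chosen?

A word on conventions comes before any energy: unless something else is named, an energy here is an electronic energy at B3LYP-D3(BJ)/def2-SVP in the gas phase, and a barrier is counted from the separated molecules.

The shifts come next, one level at a time. Set against B3LYP-D3(BJ)/def2-SVP, M06-2X/def2-TZVP//B3LYP-D3(BJ)/def2-SVP raises the barrier, counted from the separated molecules, by 2.3 kcal/mol, both in electronic energy in the gas phase. For the remaining level, set against B3LYP-D3(BJ)/def2-SVP, ωB97M-V/def2-TZVP//B3LYP-D3(BJ)/def2-SVP raises the barrier, counted from the separated molecules, by 1.2 kcal/mol, both in electronic energy in the gas phase.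

Now the heights themselves, in that order of levels. For this ring closure the calculation finds that, with the saddle point and the minima on both sides kept as optimised at B3LYP-D3(BJ)/def2-SVP, the barrier in electronic energy above the separated molecules in the gas phase comes to 49.4 kcal/mol at B3LYP-D3(BJ)/def2-SVP, 51.8 kcal/mol at M06-2X/def2-TZVP and 50.6 kcal/mol at ωB97M-V/def2-TZVP.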